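Start with the ring in which the bonds change, and read it off the reaction as drawn: `Br[C:1]([CH:8]=[CH2:2])=[CH2:4].C/[CH:6]=[CH:9]/C=O>>C[C@@H:6]1[CH2:2][CH:8]=[C:1](Br)[CH2:4][C@H:9]1C=O`. At the saddle point the reacting atoms form a ring of six: C2, C8, C1 and C4 come from `[CH2:2]=[CH:8][C:1](=[CH2:4])Br`, and C6 and C9 come from `C/[CH:6]=[CH:9]/C=O`. What has to happen in that ring? Two bonds form, C2-C6 and C4-C9. C6-C9 drops to a single bond, C1-C4 drops to a single bond and C2-C8 drops to a single bond, while C8-C1 rises to a double bond. The bromine stays on C1, the formyl group on C9 and the methyl group on C6. As drawn, from left to right, this step is a Diels-Alder reaction.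

The saddle point and the minima on both sides were optimised at B3LYP-D3(BJ)/def2-SVP in gas phase, and the transition state there is exo, with the formyl group s-cis to the C6-C9 double bond. Every other level you will meet is a single point on those geometries. What is open, then? How high is the barrier at each level? What does each level give for the reaction energy? And how far does each barrier lie from the one at the geometry's own level?

Settle the terms before any number: what follows is electronic energy at B3LYP-D3(BJ)/def2-SVP in the gas phase, with each barrier counted from the separated molecules, wherever nothing else is named. So, how high is the barrier? Keeping the structures of the saddle point and of the minima on both sides as B3LYP-D3(BJ)/def2-SVP gave them, the barrier in electronic energy above the separated molecules in the gas phase is 12.2 kcal/mol at B3LYP-D3(BJ)/def2-SVP, 22.6 kcal/mol at B3LYP/def2-SVP, 11.5 kcal/mol at B3LYP-D3(BJ)/6-31G(d), 14.2 kcal/mol at M06-2X/6-31G(d), 18.3 kcal/mol at M06-2X/def2-TZVP and 13.6 kcal/mol at PBE0-D3(BJ)/def2-TZVP.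

Now the two ends of the step. At the geometry's own level you have a reaction energy that comes to -41.7 kcal/mol between the separate, relaxed molecules of the two sides, in electronic energy at B3LYP-D3(BJ)/def2-SVP in the gas phase. Beside it stands a reaction energy that comes to -33.6 kcal/mol between the separate, relaxed molecules of the two sides, in electronic energy at B3LYP/def2-SVP//B3LYP-D3(BJ)/def2-SVP in the gas phase. Turn to a second basis set and you meet a reaction energy that comes to -41.9 kcal/mol between the separate, relaxed molecules of the two sides, in electronic energy at B3LYP-D3(BJ)/6-31G(d)//B3LYP-D3(BJ)/def2-SVP in the gas phase. The next name brings a reaction energy that comes to -48.3 kcal/mol between the separate, relaxed molecules of the two sides, in electronic energy at M06-2X/6-31G(d)//B3LYP-D3(BJ)/def2-SVP in the gas phase, and the same name with a second basis set brings a reaction energy that comes to -41.2 kcal/mol between the separate, relaxed molecules of the two sides, in electronic energy at M06-2X/def2-TZVP//B3LYP-D3(BJ)/def2-SVP in the gas phase. Last comes a reaction energy that comes to -45.5 kcal/mol between the separate, relaxed molecules of the two sides, in electronic energy at PBE0-D3(BJ)/def2-TZVP//B3LYP-D3(BJ)/def2-SVP in the gas phase.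

Now set each barrier beside the one at the geometry's own level, taking the levels in the same order. For the first level, going from B3LYP-D3(BJ)/def2-SVP to B3LYP/def2-SVP//B3LYP-D3(BJ)/def2-SVP, in electronic energy in the gas phase, raises the barrier, counted from the separated molecules, by 10.4 kcal/mol. What about the second? Here, going from B3LYP-D3(BJ)/def2-SVP to B3LYP-D3(BJ)/6-31G(d)//B3LYP-D3(BJ)/def2-SVP, in electronic energy in the gas phase, moves the barrier, counted from the separated molecules, by 0.7 kcal/mol: the two values count as about the same. On to the third: going from B3LYP-D3(BJ)/def2-SVP to M06-2X/6-31G(d)//B3LYP-D3(BJ)/def2-SVP, in electronic energy in the gas phase, raises the barrier, counted from the separated molecules, by 2.0 kcal/mol. For the fourth, going from B3LYP-D3(BJ)/def2-SVP to M06-2X/def2-TZVP//B3LYP-D3(BJ)/def2-SVP, in electronic energy in the gas phase, raises the barrier, counted from the separated molecules, by 6.1 kcal/mol. And the fifth? Finally, going from B3LYP-D3(BJ)/def2-SVP to PBE0-D3(BJ)/def2-TZVP//B3LYP-D3(BJ)/def2-SVP, in electronic energy in the gas phase, raises the barrier, counted from the separated molecules, by 1.4 kcal/mol.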